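How far along its path does the saddle point of this ring closure lie, and how does it compare with other steps of its kind?

Let us begin with the groups, reading them off the reaction as drawn: `C/[C:2]([C:8](=[OH+])[CH:6]=[CH2:3])=[CH:1]\C>>C[C:2]1=[C:8](O)[CH+:6][CH2:3][C@H:1]1C`. On the left stands `[CH2:3]=[CH:6][C:8](=[OH+])/[C:2](C)=[CH:1]/C`, a protonated ketone, and on the right stands `C[C:2]1=[C:8](O)[CH+:6][CH2:3][C@H:1]1C`. C8 is the carbon of the protonated carbonyl group. It carries an oxygen with one hydrogen and the formal positive charge, and its two carbon neighbours are C2 and C6. C2 carries a methyl group and is doubly bonded to C1, and C1 carries a methyl group of its own and one hydrogen. On the other side of C8, C6 carries one hydrogen and is doubly bonded to C3, a methylene end with two hydrogens and no other group. The two alkene arms of the ketone therefore differ as drawn: the arm through C2 has a methyl group on each of its carbons, and the arm through C6 has none.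

As drawn, from left to right, this step is a Nazarov cyclisation.

Now follow the atoms from left to right. The two outer carbons of the chain, C3 and C1, are joined: C3-C1 forms, and it is the one bond that forms in this step. No bond breaks. C3-C6 drops to a single bond, and C2-C1 drops to a single bond. The chain of C1, C2, C8, C6 and C3 closes on itself, so the product holds a five-membered ring of carbon atoms.

Now read the groups again in the product as drawn. C2 still has its methyl group, and it now carries its double bond to C8, which holds the hydroxyl group. The formal positive charge has moved from the oxygen to C6, which keeps its one hydrogen and stands between C8 and C3. C3 is now a ring methylene, bonded to C6 and C1. C1 keeps its methyl group and its hydrogen, and it now has four different neighbours, drawn with one defined configuration.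

How far has C3-C1 come at the saddle point of the path joining these two structures?

How far a bond has come means the share that it has made of its change in Wiberg bond order between the path's two ends; energies are electronic, at B3LYP-D3(BJ)/def2-SVP, in the gas phase, counted from the minimum at the reactant end of the path. The barrier comes to 14.9 kcal/mol, the reaction energy to -7.2 kcal/mol. At the saddle point C3-C1 measures 2.13 Å (bond order 0.42). The forming bond has come 40% of its way at the saddle point; the 48 steps of its class computed alike show a median of 43%, eight of ten between 32% and 51%: this step lies inside that span. Of these steps the half with a reaction energy of -4.2 kcal/mol or under has its saddle points at a median of 36%, the other half at 48%: in this class the bonds have come less far at the saddle points of the steps with the lower reaction energies; this step is of the half with the lower reaction energies. Its class beside two others computed alike, in the order of their median reaction energies; each gives that median and the median of how far the bonds have come at the saddle points: 153 steps of the kind a 1,3-dipolar cycloaddition of an azide to an alkyne: -66.5 kcal/mol, 22%; 32 steps of the kind a 1,3-shift of boron from carbon to oxygen in an alpha-boryl ketone: -14.0 kcal/mol, 52%; this step's own class, 48 steps: -4.2 kcal/mol, 43%. A next step of this step's class has 11 points to allow for around the class's median: eight of ten or more of its steps keep within that; less far the lower that next step's reaction energy.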